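`C[C:6]1=[C:5](c2ccc(F)cc2)[CH2:7][O:9][S@@:3](=O)[CH2:4]1`

I read the groups first. C6 carries a methyl group and C5 carries a fluorophenyl ring. C4 is a methylene carbon on S3. C7 is a methylene carbon on O9. S3 holds a further oxygen outside the ring. These atoms close a ring of six, with C5 and C6 joined by a double bond. I write the step out: `C[C:6]1=[C:5](c2ccc(F)cc2)[CH2:7][O:9][S@@:3](=O)[CH2:4]1>>C[C:6]([C:5](c1ccc(F)cc1)=[CH2:7])=[CH2:4].O=[S:3]=[O:9]`.

The step drawn here, read from left to right, is a retro-hetero-Diels-Alder loss of sulfur dioxide from a sultine to a diene.

I commit to the bonds now. C4-S3 breaks. C7-O9 breaks. C6-C5 drops to a single bond. C4-C6 rises to a double bond. C5-C7 rises to a double bond. O9-S3 rises to a double bond. That leaves a diene with the methyl group and the fluorophenyl ring on its inner carbons, plus sulfur dioxide.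

How high is the climb? The forecaster reasoned that a sultine should be a fragile ring. The forecaster thought mild warming should be enough to pass the barrier. And where does the step end? The forecaster reasoned that electronic energy omits the entropic and zero-point gains of fragmentation. It expected the reaction energy to come out uphill for that reason.

I need a convention before any number. Energies are given in electronic energy at ωB97M-V/def2-TZVP//B3LYP-D3(BJ)/def2-SVP in the gas phase, unless something else is named, and a barrier is counted from the reactant at its lowest located minimum. The calculation gives a 22.8 kcal/mol barrier in electronic energy above the reactant at its lowest located minimum at ωB97M-V/def2-TZVP//B3LYP-D3(BJ)/def2-SVP in the gas phase. The blind forecast of 23.0 kcal/mol for the barrier in electronic energy above the reactant at its lowest located minimum at ωB97M-V/def2-TZVP//B3LYP-D3(BJ)/def2-SVP in the gas phase came out 0.2 kcal/mol too high, which counts as a hit.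

Where does that count start? The reactant at its lowest located minimum is one zero. The minimum at the reactant end of the path is a second one. From that second zero I get a 20.1 kcal/mol barrier in electronic energy above the minimum at the reactant end of the path at ωB97M-V/def2-TZVP//B3LYP-D3(BJ)/def2-SVP in the gas phase.

Next I hold the structures still and swap the level. Keeping the structures of the saddle point and of the minima on both sides as B3LYP-D3(BJ)/def2-SVP gave them, the barrier in electronic energy above the reactant at its lowest located minimum in the gas phase is 17.9 kcal/mol at B3LYP-D3(BJ)/def2-SVP, 23.6 kcal/mol at ωB97X-D/6-311+G(d,p), 25.9 kcal/mol at ωB97X-D/def2-SVP, 22.5 kcal/mol at ωB97X-D/def2-TZVP and 22.8 kcal/mol at ωB97M-V/def2-TZVP. I measure each shift from the level of the geometry. In electronic energy in the gas phase, the change from B3LYP-D3(BJ)/def2-SVP to ωB97X-D/def2-SVP//B3LYP-D3(BJ)/def2-SVP raises the barrier, counted from the reactant at its lowest located minimum, by 8.0 kcal/mol. I keep the functional and swap the basis set. In electronic energy in the gas phase, the change from B3LYP-D3(BJ)/def2-SVP to ωB97X-D/6-311+G(d,p)//B3LYP-D3(BJ)/def2-SVP raises the barrier, counted from the reactant at its lowest located minimum, by 5.7 kcal/mol. One more swap of the basis set remains. In electronic energy in the gas phase, the change from B3LYP-D3(BJ)/def2-SVP to ωB97X-D/def2-TZVP//B3LYP-D3(BJ)/def2-SVP raises the barrier, counted from the reactant at its lowest located minimum, by 4.6 kcal/mol.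

One last question on the barrier remains. Going from the gas phase to a conductor-like polarizable continuum model of toluene at B3LYP-D3(BJ)/def2-SVP, in electronic energy, moves the barrier, counted from the reactant at its lowest located minimum, by 0.4 kcal/mol, which counts as about the same. I go on to the next case. Going from the gas phase to the SMD (solvation model based on density) continuum model of toluene at B3LYP-D3(BJ)/def2-SVP, in electronic energy, moves the barrier, counted from the reactant at its lowest located minimum, by 0.9 kcal/mol, which counts as about the same. Now I take a third case. Going from the gas phase to a conductor-like polarizable continuum model of acetonitrile at B3LYP-D3(BJ)/def2-SVP, in electronic energy, moves the barrier, counted from the reactant at its lowest located minimum, by 0.5 kcal/mol, which counts as about the same. A fourth case remains. Going from the gas phase to the SMD (solvation model based on density) continuum model of acetonitrile at B3LYP-D3(BJ)/def2-SVP, in electronic energy, moves the barrier, counted from the reactant at its lowest located minimum, by 0.9 kcal/mol, which counts as about the same.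

Now I follow the step to its end. The path closes with a 4.2 kcal/mol reaction energy in electronic energy between the minima at the two ends of the path at ωB97M-V/def2-TZVP//B3LYP-D3(BJ)/def2-SVP in the gas phase. The geometry's own level gives a 5.4 kcal/mol reaction energy in electronic energy between the minima at the two ends of the path at B3LYP-D3(BJ)/def2-SVP in the gas phase. The separated products give a 10.4 kcal/mol reaction energy in electronic energy between the separate, relaxed molecules of the two sides at ωB97M-V/def2-TZVP//B3LYP-D3(BJ)/def2-SVP in the gas phase. The blind forecast of 8.0 kcal/mol for the reaction energy in electronic energy between the separate, relaxed molecules of the two sides at ωB97M-V/def2-TZVP//B3LYP-D3(BJ)/def2-SVP in the gas phase came out 2.4 kcal/mol too low.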